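`O=[S@@:4](c1cccc(Cl)c1)[O:8][CH2:6][C:7]#[CH:2]`

The question is what number the barrier of this step comes to, and how that number depends on the kind of energy and on the point from which it is counted.

Sulfur S4 carries an oxo oxygen, an aryl ring with chlorine in the meta position, and the oxygen O8; O8 links sulfur to the methylene carbon C6, C6 sits next to the alkyne carbon C7, and C2 is the terminal alkyne carbon, as drawn in `O=[S@@:4](c1cccc(Cl)c1)[O:8][CH2:6][C:7]#[CH:2]>>O=[S@:4](c1cccc(Cl)c1)([CH:2]=[C:7]=[CH2:6])=[O:8]`. The step drawn here, read from left to right, is a [2,3] rearrangement of a propargyl sulfinate to an allenyl sulfone. The new bond C2-S4 forms and C6-O8 breaks, while C2-C7 drops to a double bond, C7-C6 rises to a double bond and O8-S4 rises to a double bond. At the transition state the reacting atoms form a ring of five atoms.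

How high does that saddle point lie, and how far does the figure move from one kind of energy to the next? From where is it counted?

The setting, unless another is named: electronic energy, ωB97M-V/def2-TZVP//B3LYP-D3(BJ)/def2-SVP, the gas phase; a barrier is measured from the reactant at its lowest located minimum. The calculation gives the step a barrier of 28.0 kcal/mol in electronic energy above the reactant at its lowest located minimum at ωB97M-V/def2-TZVP//B3LYP-D3(BJ)/def2-SVP in the gas phase. The first correction brings a barrier of 27.8 kcal/mol in electronic energy with zero-point energy above the reactant at its lowest located minimum at ωB97M-V/def2-TZVP//B3LYP-D3(BJ)/def2-SVP in the gas phase. Next in the sequence stands a barrier of 26.9 kcal/mol in enthalpy above the reactant at its lowest located minimum at ωB97M-V/def2-TZVP//B3LYP-D3(BJ)/def2-SVP in the gas phase. At B3LYP-D3(BJ)/def2-SVP in the gas phase, enthalpy in place of electronic energy lowers the barrier, counted from the reactant at its lowest located minimum, by 1.1 kcal/mol. The computed free energy then comes in as a barrier of 29.7 kcal/mol in free energy (harmonic, 1 atm) above the reactant at its lowest located minimum at ωB97M-V/def2-TZVP//B3LYP-D3(BJ)/def2-SVP in the gas phase. At B3LYP-D3(BJ)/def2-SVP in the gas phase, free energy (harmonic, 1 atm) in place of electronic energy raises the barrier, counted from the reactant at its lowest located minimum, by 1.7 kcal/mol.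

The treatment of low modes after Grimme gives each vibration an entropy between that of a harmonic oscillator and that of a free rotor, closer to the rotor the softer the vibration, while zero-point energy and enthalpy stay harmonic. With this treatment the step has a barrier of 29.0 kcal/mol in free energy (low modes after Grimme, 1 atm) above the reactant at its lowest located minimum at ωB97M-V/def2-TZVP//B3LYP-D3(BJ)/def2-SVP in the gas phase.

The standard state is the last thing to vary. The harmonic treatment on this footing gives a barrier of 29.7 kcal/mol in free energy (harmonic, 1 M) above the reactant at its lowest located minimum at ωB97M-V/def2-TZVP//B3LYP-D3(BJ)/def2-SVP in the gas phase. The treatment of low modes on the same footing gives a barrier of 29.0 kcal/mol in free energy (low modes after Grimme, 1 M) above the reactant at its lowest located minimum at ωB97M-V/def2-TZVP//B3LYP-D3(BJ)/def2-SVP in the gas phase.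

What of the starting point? One molecule rearranges here, and the count starts on that molecule. The path has a starting point of its own, and from there the calculation reports a barrier of 28.0 kcal/mol in electronic energy above the minimum at the reactant end of the path at ωB97M-V/def2-TZVP//B3LYP-D3(BJ)/def2-SVP in the gas phase.

Where does the step lead? The step has a reaction energy in electronic energy between the minima at the two ends of the path at ωB97M-V/def2-TZVP//B3LYP-D3(BJ)/def2-SVP in the gas phase that comes to -14.3 kcal/mol. The same path has a reaction energy in electronic energy between the minima at the two ends of the path at B3LYP-D3(BJ)/def2-SVP in the gas phase that comes to -1.9 kcal/mol.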